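`C[C:7](C)=[S+:1][O-:8].c1cc([C:2]#[CH:6])ccn1>>C[C:7]1(C)[S:1][O:8][C:2](c2ccncc2)=[CH:6]1`

`C[C:7](C)=[S+:1][O-:8].O=[N+]([O-])c1ccc([C:2]#[CH:6])cc1>>C[C:7]1(C)[S:1][O:8][C:2](c2ccc([N+](=O)[O-])cc2)=[CH:6]1`

As drawn, from left to right, either reaction is a 1,3-dipolar cycloaddition of a sulfine (a thiocarbonyl oxide) to an alkyne.

The single change is the group on C2 of the alkyne. The 4-pyridyl member has a pyridine ring there, attached through the ring carbon opposite the ring nitrogen. The 4-nitrophenyl member has a benzene ring there, with a nitro group on the ring carbon opposite the point of attachment. Everything else in the two drawings is identical.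

Note for later: C2 is itself a reacting atom, one that takes on a new bond, so the changed group sits directly on a reacting atom. The ring nitrogen and the nitro group lie further off, at the far end of that group.

The sulfine is the same in both members: C7 carries two methyl groups and a double bond to S1, S1 bears the formal positive charge, and O8, singly bonded to S1, bears the formal negative charge. The other partner is a terminal alkyne with a triple bond C6-C2, and C6 holds the hydrogen.

Two bonds form in each member: C7-C6 and O8-C2. As drawn, no bond breaks outright. C7-S1 drops to a single bond, and C6-C2 drops to a double bond.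

Each product is a neutral five-membered ring of C7, S1, O8, C2 and C6, with both methyl groups on C7, the changed group on C2 and the hydrogen on C6.

Two barriers that lie 1.0 kcal/mol or less apart count as too close to call; the geometries come from B3LYP-D3(BJ)/def2-SVP for both levels; both members' barriers are counted from the separated molecules; all barriers here are electronic energies in the gas phase.

At B3LYP-D3(BJ)/def2-SVP, the 4-pyridyl member has a barrier of 12.9 kcal/mol and the 4-nitrophenyl member one of 11.9 kcal/mol: the two lie 1.0 kcal/mol apart, too close to call.

The 4-pyridyl member's barrier stands at 19.5 kcal/mol and the 4-nitrophenyl member's at 18.4 kcal/mol at B3LYP-D3(BJ)/def2-TZVP; between the two lies a gap of 1.1 kcal/mol, the 4-nitrophenyl member being the lower.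

The 4-pyridyl member's barrier moves by +6.6 kcal/mol from B3LYP-D3(BJ)/def2-SVP to B3LYP-D3(BJ)/def2-TZVP, the 4-nitrophenyl member's by +6.5 kcal/mol; the gap, the 4-nitrophenyl member's barrier less the 4-pyridyl member's, goes from -1.0 kcal/mol to -1.1 kcal/mol: a move of 0.1 kcal/mol.

Across 562 counted pairs of 457 reactions in this class, a barrier's move has a median size of 8.1 kcal/mol, a gap's move one of 0.6 kcal/mol, and eight of ten gaps move by no more than 1.0 kcal/mol; among the 276 pairs with a called gap at B3LYP-D3(BJ)/def2-SVP the order is the same at B3LYP-D3(BJ)/def2-TZVP for 217, the other way round for none and too close to call for 59; the count holds this pair too.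

As for a further pair of this class, the gap at B3LYP-D3(BJ)/def2-SVP carries over to B3LYP-D3(BJ)/def2-TZVP as it is, within 1.0 kcal/mol in eight cases of ten; against a gap's 0.6 kcal/mol, a barrier's own median move is 8.1 kcal/mol: twice as much or more; these numbers leave aside how near either level comes to the truth.

With 0.1 kcal/mol, the move of this pair's gap lies within the 1.0 kcal/mol that eight of ten keep; at B3LYP-D3(BJ)/def2-SVP the two are too close to call; at B3LYP-D3(BJ)/def2-TZVP the 4-nitrophenyl member has the lower barrier.

How often such an estimate holds was counted on some computed cases of the class; for further cases it may hold less often.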